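How far along its path does the saddle point of this step lie, and where does that place the step among the others of its class?

The reactant end of the path, before any bond has started to change, holds two separate molecules, `[BH3-][NH2+]C[Si](C)(C)C` and `CC=O`. With labels on the reacting atoms, the whole step is drawn as `C[Si](C)(C)C[NH2+:7][BH3-:3].C[CH:2]=[O:1]>>C[Si](C)(C)C[NH:7][BH2:3].C[CH2:2][OH:1]`. The step drawn here, read from left to right, is a transfer of two hydrogens from an amine borane to a carbonyl group.

The amine borane carries a formal positive charge on N7 and a formal negative charge on B3, and it is neutral overall. N7 has four bonds: to B3, to H7, to another hydrogen, and to a methylene carbon. That methylene carbon joins N7 to a silicon atom, and the silicon bears three methyl groups, so a trimethylsilylmethyl group sits on N7. B3 also has four bonds: to N7, to H3, and to two further hydrogens. The carbonyl partner is acetaldehyde. C2 bears a methyl group and one hydrogen and is joined to O1 by a double bond, and O1 bears nothing else.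

The step moves one hydrogen from each end of the amine borane. H7 goes from N7 to O1, and H3 goes from B3 to C2. As drawn, two bonds form and two break: H7-O1 and H3-C2 form, while H7-N7 and B3-H3 break. C2-O1 drops to a single bond. The atoms B3 and N7 stay joined, and their formal charges are gone on the product side.

The two products are `[BH2:3][NH:7]C[Si](C)(C)C` and `C[CH2:2][OH:1]`. In the first, N7 keeps its trimethylsilylmethyl group and one hydrogen, and B3 keeps two hydrogens, which leaves each of these atoms with three neighbours. The second is ethanol: C2 now bears the methyl group, its original hydrogen, the former H3 and O1, and O1 bears the former H7. The nitrogen-boron unit therefore hands over one hydrogen from nitrogen and one from boron, and the carbon-oxygen unit receives one at oxygen and one at carbon.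

How far a bond has come means the share that it has made of its change in Wiberg bond order between the path's two ends; energies are electronic, at B3LYP-D3(BJ)/def2-SVP, in the gas phase, counted from the complex of the two partners. The barrier comes to 11.9 kcal/mol, the reaction energy to -15.5 kcal/mol. The saddle point has H7-O1 at 1.37 Å (bond order 0.28), H3-C2 at 1.38 Å (bond order 0.44), H7-N7 at 1.14 Å (bond order 0.61) and B3-H3 at 1.38 Å (bond order 0.50). On the mean the four forming and breaking bonds have come 38% of their way at the saddle point; the 235 steps of its class computed alike show a median of 38%, eight of ten between 34% and 40%: this step lies inside that span. These steps split at their median reaction energy, -17.5 kcal/mol: the more downhill half has its saddle points at a median of 36%, the other half at 39%: in this class the bonds have come less far at the saddle points of the more downhill steps; this step is of the less downhill half. Three classes computed alike, in the order of their median reaction energies, each with that median and with the median of how far the bonds have come at its saddle points: 47 steps of the kind an oxidation of a sulfoxide to a sulfone by a peracid: -64.1 kcal/mol, 24%; this step's own class, 235 steps: -17.5 kcal/mol, 38%; 38 steps of the kind a [2,3] rearrangement of an allyl sulfinate to an allyl sulfone: +3.2 kcal/mol, 46%. A next step of this step's class has 4 points to allow for around the class's median: eight of ten or more of its steps keep within that; less far the more downhill that next step is. At the more reliable ωB97M-V/def2-TZVP the median reaction energy for the oxidation of a sulfoxide to a sulfone by a peracid would be about -78 kcal/mol in place of -64.1 kcal/mol. At ωB97M-V/def2-TZVP the median reaction energy for the [2,3] rearrangement of an allyl sulfinate to an allyl sulfone would be about -11 kcal/mol in place of +3.2 kcal/mol, so over half of the steps counted for it are downhill, not uphill.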